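In `CCC[C:1]#[N+:2][S-:5].C[Se][CH:3]=[CH2:7]>>CCC[C:1]1=[N:2][S:5][CH2:7][C@@H:3]1[Se]C`, C1-C3 and S5-C7 are the new bonds, C1-N2 drops from a triple to a double bond, C3-C7 drops to a single bond, and no pair of atoms bonded on the left side stands apart on the right.

The step drawn here, read from left to right, is a 1,3-dipolar cycloaddition of a nitrile sulfide to an alkene.

The left side holds two molecules. The nitrile sulfide `CCC[C:1]#[N+:2][S-:5]` is drawn with a positive formal charge on N2 and a negative formal charge on S5, and a propyl group sits on C1. The alkene `[CH2:7]=[CH:3][Se]C` carries a methylseleno group on C3, and its other carbon, C7, is an unsubstituted methylene end. The right side holds one neutral molecule, `CCC[C:1]1=[N:2][S:5][CH2:7][C@@H:3]1[Se]C`, built on a five-membered ring of three carbons, one nitrogen and one sulfur. Both formal charges are gone in it. Read round the ring, the atoms run C1, N2, S5, C7, C3, and the double bond left between C1 and N2 lies inside it. The new bonds pair the propyl-bearing C1 with the selenium-bearing C3, and S5 with the methylene carbon C7. The propyl and methylseleno groups therefore stand on neighbouring ring atoms. C3 is a stereocentre on the product side, drawn as one of its two configurations.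

Energies, geometries and harmonic frequencies alike come from B3LYP-D3(BJ)/def2-SVP, gas phase; both reaction energies are differences between the separate, relaxed molecules of the two sides, product side less reactant side; in this class two molecules become one; free energies are for ideal gases at 298.15 K, each species at 1 atm. This step's reaction energy: -45.8 kcal/mol in electronic energy, -28.8 kcal/mol in free energy; the correction is +17.0 kcal/mol. Two molecules end as one, so free motion has turned into vibration: the entropy term alone comes to +14.3 kcal/mol; the rest of the correction, +2.7 kcal/mol, is zero-point energy and thermal enthalpy. Taking every class together, over 22,021 computed steps in which two molecules become one, none larger than 28 non-hydrogen atoms, the median correction is +18.1 kcal/mol, four in five from +16.1 kcal/mol to +19.7 kcal/mol; for a step whose class is not counted, that gives: electronic reaction energy plus 18.1 kcal/mol, margin 2.0 kcal/mol. That count is mostly of cycloadditions, though, and a whole class of any kind can lie outside its margin, often at about 15 kcal/mol. For the 792 steps counted in this class alone the correction has a median of +17.5 kcal/mol and spans +16.2 kcal/mol to +18.8 kcal/mol in four cases of five; this step lies inside that range. With the class known, add 17.5 kcal/mol to a further step's electronic reaction energy to get the one in free energy, with a margin of 1.3 kcal/mol (how far that range reaches from its median); neither margin says how accurate a reaction energy is at this level: each measures the spread of the correction. This step by the coarser rule: -27.7 kcal/mol, against -28.8 kcal/mol from the calculation, a gap of 1.1 kcal/mol, inside that rule's margin of 2.0 kcal/mol. Worked with the class's median, -45.8 kcal/mol plus 17.5 kcal/mol comes to -28.3 kcal/mol, 0.5 kcal/mol from the computed -28.8 kcal/mol, inside the class's margin of 1.3 kcal/mol; here the class's rule comes nearer.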